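One group is exchanged between these two reactions, and nothing else. In the cyano member the molecule `C/[N+:8]([O-:2])=[CH:3]/C#N` carries a cyano group on C3. In the cyclopropyl member the molecule `C/[N+:8]([O-:2])=[CH:3]/C1CC1` carries a cyclopropyl ring on that same atom. The partner in both reactions is `c1coc([C:7]#[N:5])n1`, and the part of it that reacts is the N5-C7 triple bond.

Where does the exchanged group stand relative to the reacting atoms? The cyano member is drawn as `C/[N+:8]([O-:2])=[CH:3]/C#N.c1coc([C:7]#[N:5])n1>>C[N:8]1[O:2][C:7](c2ncco2)=[N:5][C@@H:3]1C#N`. Two bonds form: C3-N5 and O2-C7. The atoms N8, O2, C7, N5 and C3 close a ring of five atoms, C3-N8 drops to a single bond, and N5-C7 goes from triple to double as drawn. The varied group therefore sits directly on an atom that gains a bond. Each atom of the other new bond, O2 and C7, lies two bonds from C3 in the product ring.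

That leaves three open matters. What does the exchange do to the barrier? Does it reach C3-N5, O2-C7, or both? Does it alter where the step ends?

The barrier comes up for answer here. Unless the sentence names something else, read every energy as electronic energy at ωB97M-V/def2-TZVP on geometries from B3LYP-D3(BJ)/def2-SVP in the gas phase and every barrier as measured from the separated molecules. In the calculation, going from the cyano member to the cyclopropyl member lowers the barrier in electronic energy above the separated molecules at ωB97M-V/def2-TZVP//B3LYP-D3(BJ)/def2-SVP in the gas phase by 5.7 kcal/mol, from 15.5 kcal/mol to 9.8 kcal/mol.

What do the two transition states look like? In each member the reacting atoms form a ring of five atoms. The group stands on C3, and the bond to ask about next is C3-N5: how long is it at the transition state, and how far has it come? Then O2-C7: does it answer to the exchange at C3, and how evenly do the two new bonds change? By bond order is meant the Wiberg bond order in the IAO basis, at B3LYP-D3(BJ)/def2-SVP. Set side by side, the two members are about the same in the C3-N5 distance, the O2-C7 distance, the mean share of their change in bond order that the two forming bonds have made and the synchronicity, all at the transition state.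

Where does each step end? The cyano member arrives at `CN1OC(c2ncco2)=N[C@@H]1C#N` and the cyclopropyl member at `CN1OC(c2ncco2)=N[C@H]1C1CC1`, each with the new ring closed. For these two steps, the reaction energy in electronic energy between the separate, relaxed molecules of the two sides at ωB97M-V/def2-TZVP//B3LYP-D3(BJ)/def2-SVP in the gas phase for the cyclopropyl member, -31.2 kcal/mol, is lower than that for the cyano member, -27.0 kcal/mol.

One question is left: what do the two barriers come to at the level of the geometries themselves? The barrier in electronic energy above the separated molecules at B3LYP-D3(BJ)/def2-SVP in the gas phase for the cyclopropyl member, 7.5 kcal/mol, is lower than that for the cyano member, 13.7 kcal/mol.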